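`Br[C:8]([CH:2]=[CH2:7])=[CH2:4].CO/[CH:3]=[CH:5]/C#N`

I start with the ring in which the bonds change. At the saddle point the reacting atoms form a ring of six: C7, C2, C8, C4, C3, C5. The arrangement there is exo.

I read the partners. The diene is `Br[C:8]([CH:2]=[CH2:7])=[CH2:4]`, with bromine on C8 and methylene ends at C7 and C4. The alkene is `CO/[CH:3]=[CH:5]/C#N`, with the methoxy group on C3 and the cyano group on C5.

Now the bonds. C7-C5 forms. C4-C3 forms. That closes the carbocycle. C7-C2 drops to a single bond. C8-C4 drops to a single bond. C5-C3 drops to a single bond. C2-C8 rises to a double bond. I check this against the product, `CO[C@H:3]1[CH2:4][C:8](Br)=[CH:2][CH2:7][C@@H:5]1C#N`. Bromine still sits on C8, and C8 now carries the double bond to C2. Good.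

I need a convention for the energies, and I fix it now: unless something else is named, an energy here is an electronic energy at B3LYP-D3(BJ)/def2-SVP in the gas phase, and a barrier is counted from the separated molecules. The saddle point and the minima on both sides were optimised at B3LYP-D3(BJ)/def2-SVP. The other levels are single points on those structures.

What is open? What does a change of level do to the barrier of this step? Which way, and by how much?

I take the shifts before the barriers. I keep the name of the method and change the basis set: set against B3LYP-D3(BJ)/def2-SVP, B3LYP-D3(BJ)/def2-TZVP//B3LYP-D3(BJ)/def2-SVP raises the barrier, counted from the separated molecules, by 3.2 kcal/mol, both in electronic energy in the gas phase.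

Then I move on to the remaining level: set against B3LYP-D3(BJ)/def2-SVP, ωB97X-D/def2-TZVP//B3LYP-D3(BJ)/def2-SVP raises the barrier, counted from the separated molecules, by 7.1 kcal/mol, both in electronic energy in the gas phase.

How high is the barrier itself at each of the three? In the same order of levels, the barrier in electronic energy above the separated molecules in the gas phase, always with the saddle point and the minima on both sides as optimised at B3LYP-D3(BJ)/def2-SVP, comes to 16.1 kcal/mol at B3LYP-D3(BJ)/def2-SVP, 19.3 kcal/mol at B3LYP-D3(BJ)/def2-TZVP and 23.1 kcal/mol at ωB97X-D/def2-TZVP.

The reaction energies get their own turn. For the geometry's own level the calculation gives a -39.7 kcal/mol reaction energy in electronic energy between the separate, relaxed molecules of the two sides at B3LYP-D3(BJ)/def2-SVP in the gas phase. The next single point yields a -32.8 kcal/mol reaction energy in electronic energy between the separate, relaxed molecules of the two sides at B3LYP-D3(BJ)/def2-TZVP//B3LYP-D3(BJ)/def2-SVP in the gas phase. I close with a -40.8 kcal/mol reaction energy in electronic energy between the separate, relaxed molecules of the two sides at ωB97X-D/def2-TZVP//B3LYP-D3(BJ)/def2-SVP in the gas phase.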